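The forecaster could see the structures, the bonds that change, the level and the medium, but it could see no number of the calculation. Partner A is `O=[CH:5][OH:3]`, which bears O3, C5, H5 and H3, and partner B is `[H]/[N:6]=[C:1](/C)O`, which bears C1 and N6. Two bonds form, C1-H5 and N6-H3, and two break, C5-H5 and O3-H3. C5-O3 rises to a double bond and C1-N6 drops to a single bond. Partner A leaves the step as `O=[C:5]=[O:3]`. The reacting atoms H5, C5, O3, H3, N6 and C1 make up a ring of six atoms at the transition state.

The forecaster reasoned that the hydroxyl group on C1 would feed electron density into the carbon-nitrogen double bond. It reasoned that C1 would then accept H5 less readily. It expected the methyl group on C1 to add a further mild penalty. The forecaster concluded that this deactivated acceptor would push the barrier of such a cyclic transfer upward. It reasoned that an exothermic concerted transfer should pass through a transition state near the midpoint. It expected C5-H5 to be stretched considerably at that point. It guessed one length for C5-H5 and one for C1-H5. The forecaster concluded that the transition state would be central.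

Begin with the frontier orbitals of the separated partners, where the calculation places the HOMO of partner B at -7.4 eV at B3LYP-D3(BJ)/def2-SVP and the LUMO of partner A at -0.1 eV at B3LYP-D3(BJ)/def2-SVP. The gap from the HOMO of partner B to the LUMO of partner A at B3LYP-D3(BJ)/def2-SVP, 7.3 eV, is smaller than the gap from the HOMO of partner A to the LUMO of partner B at B3LYP-D3(BJ)/def2-SVP, 8.6 eV. Energies come next, and what follows is electronic energy at ωB97M-V/def2-TZVP on geometries from B3LYP-D3(BJ)/def2-SVP in the gas phase wherever nothing else is named, with each barrier counted from the separated molecules. For the step as a whole the calculation gives a reaction energy in electronic energy between the separate, relaxed molecules of the two sides at ωB97M-V/def2-TZVP//B3LYP-D3(BJ)/def2-SVP in the gas phase that comes to -19.0 kcal/mol. Splitting the transition state into its two distorted partners starts from a 17.8 kcal/mol barrier in electronic energy above the separated molecules at B3LYP-D3(BJ)/def2-SVP in the gas phase. The 93.7 kcal/mol of electronic energy to distort partner A, the 12.8 kcal/mol of electronic energy to distort partner B and the electronic interaction energy of -88.7 kcal/mol between them add up to the barrier of 17.8 kcal/mol in electronic energy above the separated molecules at B3LYP-D3(BJ)/def2-SVP in the gas phase. In that split, the electronic distortion energy of partner A at B3LYP-D3(BJ)/def2-SVP in the gas phase, 93.7 kcal/mol, is larger than that of partner B, 12.8 kcal/mol. The height of the step itself comes out as a 27.7 kcal/mol barrier in electronic energy above the separated molecules at ωB97M-V/def2-TZVP//B3LYP-D3(BJ)/def2-SVP in the gas phase. The blind forecast of 30.0 kcal/mol for the barrier in electronic energy above the separated molecules at ωB97M-V/def2-TZVP//B3LYP-D3(BJ)/def2-SVP in the gas phase was 2.3 kcal/mol too high.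

Geometry is the next question, beginning with the atom H5, which leaves C5 for C1. The optimised structures have C5-H5 measuring 1.12 Å at the reactant end of the path and C5-H5 measuring 1.24 Å at the transition state. The forecast of 1.38 Å for C5-H5 was 0.14 Å too long. On the side of C1, the path gives C1-H5 measuring 1.11 Å at the product end of the path and C1-H5 measuring 1.68 Å at the transition state. The forecast of 1.42 Å for C1-H5 was 0.26 Å too short. The other migrating atom is H3, which leaves O3 for N6. Computed lengths for its old bond are O3-H3 measuring 1.00 Å at the reactant end of the path and O3-H3 measuring 1.62 Å at the transition state. Its new bond has N6-H3 measuring 1.07 Å and N6-H3 measuring 1.02 Å at the product end of the path.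

Bond orders and charges are the next measure, and charges are IAO charges and bond orders are Wiberg bond orders in the IAO basis, at B3LYP-D3(BJ)/def2-SVP. For the two bonds that break, the bond order of O3-H3 at the transition state, 0.16, is smaller than that of C5-H5, 0.64. For the two bonds that form, the bond order of N6-H3 at the transition state, 0.73, is larger than that of C1-H5, 0.23. Within the ring, the bonds between heavy atoms show a bond order of 1.49 for C5-O3 at the transition state and a bond order of 1.34 for C1-N6. The migrating atom H5 carries 0.06 e on H5 at the reactant end of the path and -0.01 e on H5 at the transition state. Its partner H3 carries 0.33 e on H3 at the reactant end of the path and 0.29 e on H3 at the transition state.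

Measured by bond order, C1-H5 has covered 25% of the way to its product bond order, and C5-H5 has covered 28% of the way to its product bond order. Of this pair, at the transition state, C5-H5 and C1-H5 are about equally far along. For the bonds to H3, N6-H3 has covered 74% of the way to its product bond order at the transition state, and O3-H3 has covered 78% of the way to its product bond order. Of that pair, at the transition state, O3-H3 and N6-H3 are about equally far along. Comparing the two hydrogens, N6-H3 is further along than C1-H5 at the transition state, and O3-H3 is further along than C5-H5 at the transition state. Across the ring, on average the four forming and breaking bonds stand at 51% of their change in bond order at the transition state, and the step shows a synchronicity of 0.68 at the transition state. The path has a single stage. The blind forecast that the transition state would be central holds: the saddle point is central.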